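Exam question: for the step `C[Si](C)(C)C[N+:5](=[CH2:8])[CH-:3]/[CH:1]=[CH:9]\[CH3:4]>>C[Si](C)(C)C[N:5]([CH3:8])/[CH:3]=[CH:1]\[CH:9]=[CH2:4]`, follow the path from the reactant end to the product end, and say where the transition state lies and how high the barrier is.

Start with the groups on the reacting atoms. C8 is a methylene end bonded to N5, and a double bond joins the two. N5 carries the formal positive charge and also bears a methylene group linked to a trimethylsilyl group. C3, bonded to N5, carries the formal negative charge and one hydrogen of its own. C3 is joined to C1, C1 is double-bonded to C9, and C9 carries the methyl carbon C4, which holds H4 among its three hydrogens. Counted along the chain, C4, C9, C1, C3, N5 and C8 make six atoms, with C4 at one end and C8 at the other.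

The step drawn here, read from left to right, is a [1,6] shift of hydrogen from a methyl group, cis to the dipole on the far carbon of the vinyl group, to the methylene end of a vinyl azomethine ylide, giving an N-methyl-1-aminodiene.

In the drawing, H4-C8 forms and H4-C4 breaks. C4-C9 rises to a double bond and C1-C3 rises to a double bond. C9-C1 drops to a single bond and N5-C8 drops to a single bond. On the right-hand side C8 is a methyl group on N5, C9 and C4 make up a vinyl group, and N5 and C3 carry no formal charge.

The setting, unless another is named: electronic energy, B3LYP-D3(BJ)/def2-SVP, the gas phase, with a barrier measured from the minimum at the reactant end of the path. Bond orders are Wiberg bond orders in the IAO basis.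

The atoms to watch along the path are H4, C4 and C8. In the calculation, 1% of the way along the stretch of the path in which the bonds change, the electronic energy at B3LYP-D3(BJ)/def2-SVP in the gas phase lies 0.9 kcal/mol above the minimum at the reactant end of the path; H4-C8 measures 1.95 Å (bond order 0.10), H4-C4 measures 1.13 Å (0.85).

Where does the transition state lie? The transition state is reached at 43% of the stretch of the path in which the bonds change.

What position does it take between the two ends, judged by the bonds H4-C8 and H4-C4? At the transition state the two forming and breaking bonds stand, on average, at 37% of their change in bond order; under 40% counts as early and over 60% as late, so it is early; the per cent of the stretch measures something else, the place on the way.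

How high is the barrier? The climb comes out as a barrier of 4.2 kcal/mol in electronic energy above the minimum at the reactant end of the path at B3LYP-D3(BJ)/def2-SVP in the gas phase, and as a barrier of 6.9 kcal/mol in electronic energy above the minimum at the reactant end of the path at ωB97M-V/def2-TZVP//B3LYP-D3(BJ)/def2-SVP in the gas phase.

The path has a single stage.

Return to H4, C4 and C8. Then, 76% of the way along the stretch of the path in which the bonds change, the electronic energy at B3LYP-D3(BJ)/def2-SVP in the gas phase lies 9.3 kcal/mol below the minimum at the reactant end of the path; H4-C8 measures 1.12 Å (bond order 0.82), H4-C4 measures 1.74 Å (0.12).

At 76% of that stretch the path is not yet at its end: the energy there lies 10.1 kcal/mol above the minimum at the product end of the path. The step has a -19.4 kcal/mol reaction energy in electronic energy between the minima at the two ends of the path at B3LYP-D3(BJ)/def2-SVP in the gas phase.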